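`COCC1([S@@H+:6][Si-:8](C)C)CC1`

The molecule contains a three-membered carbon ring, and one ring carbon carries a methoxymethyl group. That same ring carbon carries sulfur S6, which holds the hydrogen H6 and is bonded to silicon Si8. Si8 carries two methyl groups. As drawn, S6 bears a formal positive charge and Si8 a formal negative charge. The reaction is `COCC1([S@@H+:6][Si-:8](C)C)CC1>>COCC1([S:6][SiH:8](C)C)CC1`. As drawn, from left to right, this step is a shift of a hydrogen from sulfur to silicon in the Lewis adduct of a silylene with a single thiol molecule, the second half of the insertion into the S-H bond, computed in the gas phase.

On the right of the arrow, the former H6 is bonded to Si8, S6 is still bonded to both Si8 and the ring carbon, and neither formal charge remains. Si8-H6 forms and S6-H6 breaks in the same step. The saddle point and the minima on both sides were optimised at B3LYP-D3(BJ)/def2-SVP, and every other level here is a single point on those geometries. Two questions are open. How high is the barrier at each level, and by how much does each value differ from the one at the geometry's own level?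

What follows is electronic energy at B3LYP-D3(BJ)/def2-SVP in the gas phase, with each barrier counted from the reactant at its lowest located minimum, wherever nothing else is named. For the shift of H6, the calculation arrives at a 9.9 kcal/mol barrier at B3LYP-D3(BJ)/def2-SVP in the gas phase, in electronic energy, above the reactant at its lowest located minimum. The single points are taken one functional after another, then one basis set after another. The opening single point yields a 12.7 kcal/mol barrier at M06-2X/6-311+G(d,p)//B3LYP-D3(BJ)/def2-SVP in the gas phase, in electronic energy, above the reactant at its lowest located minimum. Next comes a 12.4 kcal/mol barrier at ωB97X-D/6-311+G(d,p)//B3LYP-D3(BJ)/def2-SVP in the gas phase, in electronic energy, above the reactant at its lowest located minimum. The remaining single point returns a 12.8 kcal/mol barrier at ωB97X-D/def2-TZVP//B3LYP-D3(BJ)/def2-SVP in the gas phase, in electronic energy, above the reactant at its lowest located minimum.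

Now the other end of the path, the product with the former H6 on Si8. The step from the charged reactant to this neutral structure has a -55.3 kcal/mol reaction energy at B3LYP-D3(BJ)/def2-SVP in the gas phase, in electronic energy, between the reactant and the product, each at its lowest located minimum. The opening single point assigns it a -56.0 kcal/mol reaction energy at M06-2X/6-311+G(d,p)//B3LYP-D3(BJ)/def2-SVP in the gas phase, in electronic energy, between the reactant and the product, each at its lowest located minimum. The next one yields a -57.3 kcal/mol reaction energy at ωB97X-D/6-311+G(d,p)//B3LYP-D3(BJ)/def2-SVP in the gas phase, in electronic energy, between the reactant and the product, each at its lowest located minimum. The remaining single point returns a -58.4 kcal/mol reaction energy at ωB97X-D/def2-TZVP//B3LYP-D3(BJ)/def2-SVP in the gas phase, in electronic energy, between the reactant and the product, each at its lowest located minimum.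

What separates each single-point barrier from the barrier at the geometry's own level? In electronic energy in the gas phase, the change from B3LYP-D3(BJ)/def2-SVP to M06-2X/6-311+G(d,p)//B3LYP-D3(BJ)/def2-SVP raises the barrier, counted from the reactant at its lowest located minimum, by 2.8 kcal/mol. For the next single point, in electronic energy in the gas phase, the change from B3LYP-D3(BJ)/def2-SVP to ωB97X-D/6-311+G(d,p)//B3LYP-D3(BJ)/def2-SVP raises the barrier, counted from the reactant at its lowest located minimum, by 2.5 kcal/mol. For the remaining one, in electronic energy in the gas phase, the change from B3LYP-D3(BJ)/def2-SVP to ωB97X-D/def2-TZVP//B3LYP-D3(BJ)/def2-SVP raises the barrier, counted from the reactant at its lowest located minimum, by 2.9 kcal/mol.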